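The reactant `O=[C:6]1[CH2:9][C@H:4](c2c(F)c(F)c(F)c(F)c2F)[O:7]1` is a four-membered ring with a carbonyl group in it. The ring atoms are C4, C9, C6 and O7. C4 bears the pentafluorophenyl group and one hydrogen. C9 is a methylene that stands between C4 and the carbonyl carbon C6. O7 is the ring oxygen, bonded to C4 on one side and to C6 on the other. The products are `O=C=O` and the alkene `[CH2:9]=[CH:4]c1c(F)c(F)c(F)c(F)c1F`, in which C4 remains bonded to the fluorinated ring and C9 is the end of the alkene.

What has to happen to get from one side to the other? Two ring bonds break, C9-C6 and C4-O7. O7-C6 rises to a double bond, and C9-C4 rises to a double bond. Along the way each bond is followed by its length and its bond order, and the bond orders are of Wiberg's kind, in the IAO basis.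

Which of the two breaking bonds should give way first? The forecaster reasoned that C4-O7 was the weaker and more polarizable ring bond. It argued that the aryl group on C4 could stabilize charge or radical character as the oxygen departed. It thought that the fluorines would weaken this help without removing it. In the forecaster's view, breaking C9-C6 first would place such character on an unsubstituted methylene and on an acyl fragment. So C4-O7 was expected to stretch first, with C9-C6 following on the same slope.

How should the path be shaped? The forecaster pictured a strongly asynchronous process with a single transition state. It expected two stages on that path: a zwitterion-like or biradicaloid region once the first bond was largely gone, then loss of the second bond with no distinct intermediate.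

Where should the transition state lie, and how high? The forecaster judged that the asynchronous breaking should give a central position, with the leading bond largely broken and the trailing bond still intact. It reasoned that the fluorines would raise the barrier somewhat by disfavouring positive charge at C4.

The path now settles these questions. Energies are given in electronic energy at B3LYP-D3(BJ)/def2-SVP in the gas phase, unless something else is named, and a barrier is counted from the minimum at the reactant end of the path. The two ring bonds that break are the things to watch on the climb: 51% into the stretch of the path in which the bonds change, the electronic energy at B3LYP-D3(BJ)/def2-SVP in the gas phase stands at 33.4 kcal/mol above the minimum at the reactant end of the path; C9-C6 is 1.68 Å long (bond order 0.70), C4-O7 is 2.18 Å long (0.26).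

Where is the top? The transition state comes at 55% of the stretch of the path in which the bonds change. The blind forecast that the transition state would be central holds: judged by how far the bond changes have come, the transition state is central.

How high is it? The calculation finds a 34.1 kcal/mol barrier in electronic energy above the minimum at the reactant end of the path at B3LYP-D3(BJ)/def2-SVP in the gas phase. Beside it stands a 41.4 kcal/mol barrier in electronic energy above the minimum at the reactant end of the path at ωB97M-V/def2-TZVP//B3LYP-D3(BJ)/def2-SVP in the gas phase. The blind forecast of 38.0 kcal/mol for the barrier in electronic energy above the minimum at the reactant end of the path at B3LYP-D3(BJ)/def2-SVP in the gas phase was 3.9 kcal/mol too high.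

What is left of the two ring bonds toward the product end of the stretch? In the computed path, 97% into the stretch of the path in which the bonds change, the electronic energy at B3LYP-D3(BJ)/def2-SVP in the gas phase stands at 6.2 kcal/mol above the minimum at the reactant end of the path; C9-C6 is 2.21 Å long (bond order 0.10), C4-O7 is 2.43 Å long (0.02).

Do the two bonds change together or one after the other? In the calculation, C4-O7 is half changed at 39% of the stretch of the path in which the bonds change, and C9-C6 is half changed at 63% of that stretch. At the transition state, C9-C6 is less advanced than C4-O7. On the sequence, the blind forecast that C4-O7 would change before C9-C6 along the path holds: along the path C4-O7 changes before C9-C6.

One question remains, the shape of the whole path. The forecast that the path would run in two stages does not hold: the path runs in one stage.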